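Here is the step as drawn, and start by reading it with me: `CC[N+:4](=[CH2:5])[O-:9].COC(C[C:3]#[CH:6])OC>>CC[N:4]1[CH2:5][C:3](CC(OC)OC)=[CH:6][O:9]1`. What sits on the reacting atoms? In one molecule, N4 carries the positive charge and an ethyl group. It is double-bonded to C5, a methylene end, and single-bonded to O9, which carries the negative charge. In the other molecule, C6 is the alkyne end and holds a hydrogen. C3 holds a methylene group, and that leads on to a carbon with two methoxy groups.

As drawn, from left to right, this step is a 1,3-dipolar cycloaddition of a nitrone to an alkyne.

Which bonds must change? Two bonds form, C5-C3 and O9-C6. C5-N4 drops to a single bond, and C3-C6, drawn triple in the reactant, is drawn double in the product. The product holds a ring of five atoms.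

Now you have three questions to keep apart. How high is the barrier of this step? From which point do you count it? And what happens to the number when you change the level or the medium?

Let us fix our terms: here the level is ωB97M-V/def2-TZVP//B3LYP-D3(BJ)/def2-SVP in the gas phase, energies are told in electronic energy and a barrier is measured from the separated molecules, save where something else is named. For this saddle point the calculation gives a barrier of 13.9 kcal/mol above the separated molecules, in electronic energy at ωB97M-V/def2-TZVP//B3LYP-D3(BJ)/def2-SVP in the gas phase.

From where else can you count? The two partners also form a complex, the minimum at the reactant end of the path. Start from that minimum and you have a barrier of 20.9 kcal/mol above the complex of the two partners, in electronic energy at ωB97M-V/def2-TZVP//B3LYP-D3(BJ)/def2-SVP in the gas phase. How far apart do the two zeros lie? Counted from the complex of the two partners the barrier in electronic energy at B3LYP-D3(BJ)/def2-SVP in the gas phase is 9.5 kcal/mol higher than counted from the separated molecules. One caution: in a basis of this size each partner borrows the other's basis functions once the two are close, which lowers the complex and the transition state by a few kcal/mol against the separated molecules (basis-set superposition).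

Now hold the geometries still and swap the level. What do you see? Keeping the structures of the saddle point and of the minima on both sides as B3LYP-D3(BJ)/def2-SVP gave them, the barrier in electronic energy above the separated molecules in the gas phase is 7.7 kcal/mol at B3LYP-D3(BJ)/def2-SVP, 15.6 kcal/mol at B3LYP/6-31G(d), 13.4 kcal/mol at M06-2X/6-311+G(d,p), 6.5 kcal/mol at PBE0-D3(BJ)/def2-SVP and 13.9 kcal/mol at ωB97M-V/def2-TZVP.

What does each swap do, set against the level that gave the geometries? Take this one: going from B3LYP-D3(BJ)/def2-SVP to B3LYP/6-31G(d)//B3LYP-D3(BJ)/def2-SVP, in electronic energy in the gas phase, raises the barrier, counted from the separated molecules, by 7.9 kcal/mol. Here is the next: going from B3LYP-D3(BJ)/def2-SVP to M06-2X/6-311+G(d,p)//B3LYP-D3(BJ)/def2-SVP, in electronic energy in the gas phase, raises the barrier, counted from the separated molecules, by 5.7 kcal/mol. And the third? Going from B3LYP-D3(BJ)/def2-SVP to PBE0-D3(BJ)/def2-SVP//B3LYP-D3(BJ)/def2-SVP, in electronic energy in the gas phase, lowers the barrier, counted from the separated molecules, by 1.2 kcal/mol.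

Last, replace the gas phase with a continuum. What happens with the first solvent? At B3LYP-D3(BJ)/def2-SVP, in electronic energy, a conductor-like polarizable continuum model of acetonitrile in place of the gas phase raises the barrier, counted from the separated molecules, by 4.0 kcal/mol. Its second model gives this: at B3LYP-D3(BJ)/def2-SVP, in electronic energy, the SMD (solvation model based on density) continuum model of acetonitrile in place of the gas phase raises the barrier, counted from the separated molecules, by 3.3 kcal/mol. And the other solvent? At B3LYP-D3(BJ)/def2-SVP, in electronic energy, a conductor-like polarizable continuum model of toluene in place of the gas phase raises the barrier, counted from the separated molecules, by 2.2 kcal/mol. Its second model gives this: at B3LYP-D3(BJ)/def2-SVP, in electronic energy, the SMD (solvation model based on density) continuum model of toluene in place of the gas phase raises the barrier, counted from the separated molecules, by 2.0 kcal/mol.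

Where does the step lead you? The step shows a -41.3 kcal/mol reaction energy between the minima at the two ends of the path, in electronic energy at B3LYP-D3(BJ)/def2-SVP in the gas phase. The step has a -42.9 kcal/mol reaction energy between the minima at the two ends of the path, in electronic energy at ωB97M-V/def2-TZVP//B3LYP-D3(BJ)/def2-SVP in the gas phase.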